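Notes to self, starting at the reactant end, where both molecules are still whole as drawn. One partner is `C=CC[N+:5](=[CH2:8])[O-:4]`. In it N5 carries a formal positive charge, is drawn with a double bond to the methylene carbon C8, holds the negatively charged O4, and bears an allyl group that takes no part. The other partner is `C[C:1]#[C:6]CO`, an alkyne. C1 has the methyl group and C6 has the hydroxymethyl group. The product is `C=CC[N:5]1[CH2:8][C:6](CO)=[C:1](C)[O:4]1`, a five-membered ring that runs O4, N5, C8, C6, C1 and back to O4.

Reading the bonds off the drawings: C8-C6 forms and O4-C1 forms. C8-N5 drops to a single bond. C6-C1 goes from a triple bond as drawn to a double bond as drawn. N5-O4 is drawn single on both sides, so I leave it alone here. At the saddle point the reacting atoms form a ring of five atoms.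

Questions to carry along the path. How many stages does it have? Where in the stretch of bond changes does the transition state lie? How long are the two new bonds there, and what are their bond orders? How high is the climb?

Conventions, so I do not trip over them when I reread this: bond orders are Wiberg bond orders in the IAO basis. For the energies, the level is B3LYP-D3(BJ)/def2-SVP in the gas phase and the energies are given in electronic energy, unless something else is named; a barrier is counted from the complex of the two partners.

On the number of stages, the path has a single stage.

Now walk the path. The thing to look at near its reactant end is the pair of gaps that have to close, carbon to carbon on one side and oxygen to carbon on the other. The calculation finds that at 2% of the stretch of the path in which the bonds change the electronic energy at B3LYP-D3(BJ)/def2-SVP in the gas phase is 11.4 kcal/mol above the complex of the two partners, with C8-C6 at 2.70 Å (bond order 0.05), O4-C1 at 2.55 Å (0.05).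

Next stop is the top of the profile. Same two gaps, same two bond orders, and the energy beside them. There, at 41% of that stretch the energy is 19.1 kcal/mol, with C8-C6 at 2.18 Å (bond order 0.34), O4-C1 at 2.17 Å (0.28).

That point is the saddle point itself: the transition state lies at 41% of the stretch of the path in which the bonds change. As a label for it, judged by how far the bond changes have come, the transition state is early.

Where along the stretch does each new bond get to the midpoint of its own change? For the carbon-carbon bond, C8-C6 reaches half of its change at 52% of the stretch of the path in which the bonds change. For the oxygen-carbon bond, O4-C1 reaches half of its change at 60% of that stretch.

Last, how high is the climb? The path's own profile has a 19.1 kcal/mol barrier in electronic energy above the complex of the two partners at B3LYP-D3(BJ)/def2-SVP in the gas phase. A single-point energy on the same geometries comes out as a 19.4 kcal/mol barrier in electronic energy above the complex of the two partners at ωB97M-V/def2-TZVP//B3LYP-D3(BJ)/def2-SVP in the gas phase.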